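`C[C@@H:3]1[C:5](=O)[CH:9]=[C:6]1c1c(F)c(F)c(F)c(F)c1F>>C/[CH:3]=[C:6](/c1c(F)c(F)c(F)c(F)c1F)[CH:9]=[C:5]=O`

`C[C@@H:3]1[C:5](=O)[CH:9]=[C:6]1Cl>>C/[CH:3]=[C:6](/Cl)[CH:9]=[C:5]=O`

One class holds both reactions shown: taken from left to right as drawn, either one is an electrocyclic ring opening of a cyclobutenone to a vinylketene.

One swap separates the two: the group on C6 is a pentafluorophenyl ring in the pentafluorophenyl member and a chlorine atom in the chloro member. On the left-hand side of each reaction stands a four-membered ring with one double bond inside it, a ketone carbon and a methyl group on the ring. Going round the ring, the atoms run C3, C5, C9, C6: C3 carries the methyl group and a hydrogen, C5 carries the oxygen, C9 carries a hydrogen, and C6 carries the swapped group. On the right-hand side of each reaction stands an open chain, with the methyl group at one end and the oxygen at the other.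

The changes are the same for both members. C5-C3 breaks, and that opens the ring. C6-C3 rises to a double bond. C5-C9 rises to a double bond, which leaves C5 double-bonded on both sides, to C9 and to its oxygen. C9-C6 drops to a single bond.

On both sides of both reactions, the swapped group is bonded directly to C6, an atom whose bonds change: C6 is an end of C6-C3 and of C9-C6. C3, the neighbour of C6, is an end of the broken bond.

Neither kind of energy has structures of its own: structures and harmonic frequencies are those of B3LYP-D3(BJ)/def2-SVP; a difference of 1.0 kcal/mol or less is too close to call; above that, the lower reaction energy is the more negative or less positive one; neither the level nor the medium changes: each number is a reaction energy at B3LYP-D3(BJ)/def2-SVP in the gas phase; for both members the reaction energy is taken between the reactant and the product, each at its lowest located minimum, right-hand side less left-hand side; free energy is meant at 298.15 K, with each molecule as an ideal gas at 1 atm.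

In electronic energy the reaction energy of the pentafluorophenyl member is 0.5 kcal/mol and that of the chloro member -3.3 kcal/mol: a difference of 3.8 kcal/mol, and the chloro member lies lower.

In free energy, -2.5 kcal/mol is computed as the reaction energy of the pentafluorophenyl member, -5.6 kcal/mol as that of the chloro member; the difference comes to 3.1 kcal/mol, and the lower value belongs to the chloro member.

On paper, the chloro member's reaction forwards and the pentafluorophenyl member's backwards add up to an exchange, whose energy is the chloro member's reaction energy less the pentafluorophenyl member's.

The step from electronic energy to free energy changes the reaction energy of the pentafluorophenyl member by -3.0 kcal/mol and that of the chloro member by -2.3 kcal/mol: the difference goes from -3.8 kcal/mol to -3.1 kcal/mol, a change of 0.7 kcal/mol.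

The count for this class covers 275 pairs built from 256 reactions: signs aside, the median is 2.0 kcal/mol for a reaction energy's shift and 0.5 kcal/mol for a difference's change, and 1.0 kcal/mol bounds the change in eight pairs out of ten; 198 pairs can be ranked in electronic energy, and in free energy the ranking is unchanged in 188, reversed in none and lost, as too close, in 10; this pair is part of that count.

For a pair of the class that was not counted, take the difference as it stands in electronic energy and use that value in free energy: eight pairs out of ten stay within 1.0 kcal/mol; the lower member stays the lower in 188 of 198 pairs that can be ranked; for a single reaction energy the median shift is 2.0 kcal/mol, two times the difference's 0.5 kcal/mol or more; the counts compare one setting with the other and give no verdict on the harmonic treatment.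

Carried over unchanged, this pair's difference would be off by 0.7 kcal/mol, within the 1.0 kcal/mol allowed; the chloro member stays the lower member, in electronic energy and in free energy.

How often such an estimate holds was counted on some computed cases of the class; for further cases it may hold less often.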